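`CO[c:8]1o[cH:4][cH:5][cH:6]1.C/[CH:3]=[CH:2]/C#N`

The question is what changes in the addition of the alkene `C/[CH:3]=[CH:2]/C#N` to a furan when the group on C8 is methoxy in one member and chloro in the other.

In `CO[c:8]1[cH:6][cH:5][cH:4]o1` a methoxy group sits on C8, and in `Cl[c:8]1[cH:6][cH:5][cH:4]o1` a chlorine atom sits there. C8 is itself a reacting atom: C8-C2 forms, and C2 carries the cyano group. At the other end of the furan, C4 carries only hydrogen, and C4-C3 forms to the carbon that bears the methyl group. As drawn, C8-C6, C5-C4 and C2-C3 drop to single bonds, while C6-C5 rises to a double bond. At the transition state the reacting atoms form a ring of six atoms, exo in both members.

The forecaster reasoned that the methoxy group would push up the highest occupied orbital of the furan and narrow its gap to the empty orbital of the alkene. The forecaster thought that chlorine would do little to raise that orbital. One would also expect the methoxy group to stabilise positive character developing at C8, while chlorine should offer no such help. The forecaster concluded that the methoxy member should have the lower barrier, and it judged how wide the gap should be.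

The level is ωB97M-V/def2-TZVP//B3LYP-D3(BJ)/def2-SVP in the gas phase and the energies are given in electronic energy, unless something else is named; a barrier is counted from the separated molecules. The blind forecast that the methoxy member would have the lower barrier holds: the barrier in electronic energy above the separated molecules at ωB97M-V/def2-TZVP//B3LYP-D3(BJ)/def2-SVP in the gas phase for the methoxy member, 17.6 kcal/mol, is lower than that for the chloro member, 22.2 kcal/mol. On the size of the gap, the blind forecast of 4.0 kcal/mol for the gap by which the methoxy member would lie below the other, both barriers taken in electronic energy above the separated molecules at ωB97M-V/def2-TZVP//B3LYP-D3(BJ)/def2-SVP in the gas phase, came out 0.6 kcal/mol too small, which counts as a hit. Stated from one member to the other, the barrier in electronic energy above the separated molecules at ωB97M-V/def2-TZVP//B3LYP-D3(BJ)/def2-SVP in the gas phase of the chloro member lies 4.6 kcal/mol above that of the methoxy member.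

Now the two transition states. The bond orders are of Wiberg's kind, in the IAO basis, at B3LYP-D3(BJ)/def2-SVP. The varied group stands on C8, and the bond to ask about next is C8-C2. In the calculation, the share of its change in bond order that C8-C2 has made at the transition state of the chloro member, 31%, is larger than that at the transition state of the methoxy member, 19%. At the other forming bond, the share of its change in bond order that C4-C3 has made at the transition state of the chloro member, 56%, is smaller than that at the transition state of the methoxy member, 62%. Within each member, at the transition state of the methoxy member, C4-C3 is further along than C8-C2, and at the transition state of the chloro member, C8-C2 is less advanced than C4-C3. Over both forming bonds, the mean share of their change in bond order that the two forming bonds have made at the transition state of the methoxy member, 41%, and that at the transition state of the chloro member, 44%, are about the same. As for how evenly the two bonds change, the synchronicity at the transition state of the chloro member, 0.72, is larger than that at the transition state of the methoxy member, 0.47. On the place along the path, the transition state is central in both members. At the end of the step, the reaction energy in electronic energy between the separate, relaxed molecules of the two sides at ωB97M-V/def2-TZVP//B3LYP-D3(BJ)/def2-SVP in the gas phase for the methoxy member, -14.7 kcal/mol, is lower than that for the chloro member, -13.3 kcal/mol.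

Does the share that C8-C2 has made go along with the barrier in this pair?

In this pair the lower barrier in electronic energy above the separated molecules at ωB97M-V/def2-TZVP//B3LYP-D3(BJ)/def2-SVP in the gas phase goes with the smaller share of its change in bond order that C8-C2 has made at the transition state.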